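Bonds to make and break, read off `C[C:3]1=[C:5](c2ccccc2Cl)[C@H:4]2CC[C@@H:6]1[C:8]2=[O:9]>>C[C:3]1=[CH:6]CC[CH:4]=[C:5]1c1ccccc1Cl.[C-:8]#[O+:9]`: C4-C8 breaks and C6-C8 breaks, and no new bond between two atoms forms. C4-C5 rises to a double bond, C3-C6 rises to a double bond, C5-C3 drops to a single bond, and C8-O9 rises to a triple bond. The core on the left is a six-membered carbon ring. C8 is the carbonyl carbon, and it bridges C4 and C6 of that ring. C3 carries the methyl group and C5 the chlorophenyl group. On the right the ring stays, now with two double bonds, and C8 leaves with O9 as carbon monoxide.

The step drawn here, read from left to right, is a cheletropic loss of carbon monoxide from a cyclic ketone to a diene.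

One saddle point, several correct numbers called the barrier. These notes sort them. How high is the saddle point? What happens to that height from one kind of energy to the next? From where is the height counted?

Convention for what comes: what follows is electronic energy at ωB97M-V/def2-TZVP on geometries from B3LYP-D3(BJ)/def2-SVP in the gas phase wherever nothing else is named, with each barrier counted from the reactant at its lowest located minimum. The calculation gives the step a 39.3 kcal/mol barrier in electronic energy above the reactant at its lowest located minimum at ωB97M-V/def2-TZVP//B3LYP-D3(BJ)/def2-SVP in the gas phase.

Now a walk through the kinds of energy, starting from that bare electronic value. Zero-point energy is the vibrational energy a molecule retains even in its lowest vibrational state. With it the step has a 36.8 kcal/mol barrier in electronic energy with zero-point energy above the reactant at its lowest located minimum at ωB97M-V/def2-TZVP//B3LYP-D3(BJ)/def2-SVP in the gas phase. In shift form, going from electronic energy to electronic energy with zero-point energy at B3LYP-D3(BJ)/def2-SVP in the gas phase lowers the barrier, counted from the reactant at its lowest located minimum, by 2.5 kcal/mol. Enthalpy is the next kind, and here the step carries a 37.2 kcal/mol barrier in enthalpy above the reactant at its lowest located minimum at ωB97M-V/def2-TZVP//B3LYP-D3(BJ)/def2-SVP in the gas phase. Free energy comes in the harmonic treatment to begin with, and the calculation has a 36.1 kcal/mol barrier in free energy (harmonic, 1 atm) above the reactant at its lowest located minimum at ωB97M-V/def2-TZVP//B3LYP-D3(BJ)/def2-SVP in the gas phase. In shift form again, going from electronic energy to free energy (harmonic, 1 atm) at B3LYP-D3(BJ)/def2-SVP in the gas phase lowers the barrier, counted from the reactant at its lowest located minimum, by 3.2 kcal/mol. For the low modes there is a second treatment, and with it the step has a 36.2 kcal/mol barrier in free energy (low modes after Grimme, 1 atm) above the reactant at its lowest located minimum at ωB97M-V/def2-TZVP//B3LYP-D3(BJ)/def2-SVP in the gas phase.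

The final switch is the standard state. Harmonic free energy in the other standard state comes to a 36.1 kcal/mol barrier in free energy (harmonic, 1 M) above the reactant at its lowest located minimum at ωB97M-V/def2-TZVP//B3LYP-D3(BJ)/def2-SVP in the gas phase. The low-mode treatment in that standard state comes to a 36.2 kcal/mol barrier in free energy (low modes after Grimme, 1 M) above the reactant at its lowest located minimum at ωB97M-V/def2-TZVP//B3LYP-D3(BJ)/def2-SVP in the gas phase.

Then the starting point of the count. One molecule stands on the left of the arrow. The path has its own minimum at that end, a starting point in its own right, and from there the count comes out as a 39.3 kcal/mol barrier in electronic energy above the minimum at the reactant end of the path at ωB97M-V/def2-TZVP//B3LYP-D3(BJ)/def2-SVP in the gas phase.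

Last, where the step leads. The step carries a 7.1 kcal/mol reaction energy in electronic energy between the minima at the two ends of the path at ωB97M-V/def2-TZVP//B3LYP-D3(BJ)/def2-SVP in the gas phase. The same step carries a 9.5 kcal/mol reaction energy in electronic energy between the minima at the two ends of the path at B3LYP-D3(BJ)/def2-SVP in the gas phase.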